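Which bonds are made and broken in the rearrangement `CCO[C:9]1=[CH:4][C@@H:6]([SiH3:7])[CH:2]=[CH:3]1>>CCO[C:9]1=[CH:3][C@H:2]([SiH3:7])[CH:6]=[CH:4]1`, and how high is its barrier?

Si7-C2 forms and Si7-C6 breaks: one bond made and one bond lost, both at the same silicon. The silyl group therefore passes from C6 to C2. The drawn reactant holds a five-membered carbon ring with two double bonds. Going round that ring, the atoms run C9, C4, C6, C2, C3 and back to C9. C2 and C6 are direct neighbours in this sequence, so the silyl group travels by one ring position. C9 bears the ethoxy group and no hydrogen, and the ethoxy group stays on C9 in both drawings. C2, C3, C4 and C6 each keep their one hydrogen.

In the reactant, C6 is the ring carbon with four single bonds, to C4, C2, silicon and hydrogen, while C9-C4 and C2-C3 are the double bonds. In the product, C2 takes that place, and the ring double bonds change with it. C9-C4 drops to a single bond and C2-C3 drops to a single bond. C6-C4 rises to a double bond and C3-C9 rises to a double bond. C9 thus stays doubly bonded in both drawings, to C4 in the reactant and to C3 in the product. All six changes belong to the same step. Stripped of the labels, reactant and product have the same connectivity and opposite stereo marks at the carbon that bears the silyl group: the product is the mirror image of the reactant. What remains is the height of the barrier for this step.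

No structure was relaxed in a solvent: each number there rests on single points at the gas-phase geometries and is set against the gas phase; energies are electronic, at B3LYP-D3(BJ)/def2-SVP, the barrier counted from the minimum at the reactant end of the path; 0.5 kcal/mol or less counts as about the same. The calculation finds a barrier of 14.0 kcal/mol in the gas phase for this step. In acetonitrile the conductor-like model lowers the barrier by 0.1 kcal/mol and SMD lowers it by 0.1 kcal/mol: both count as about the same as in the gas phase. In toluene the conductor-like model leaves the barrier unchanged to the tenth of a kcal/mol and SMD leaves it unchanged to the tenth of a kcal/mol: both count as about the same as in the gas phase. In the conductor-like model the barrier comes out about the same in acetonitrile and in toluene: 0.1 kcal/mol apart. The charges are IAO charges. The labelled atoms are the ring carbons C2, C3, C4, C6 and C9 and the silicon Si7, and the bonds that change at them are Si7-C2, Si7-C6, C6-C4, C3-C9, C2-C3 and C9-C4. At the transition state the labelled atoms bear about as much charge, signs aside, as at the reactant end of the path. Of every 100 steps computed alike whose labelled atoms bear about as much charge, signs aside, at the transition state, acetonitrile in the conductor-like model lowers the barrier in 48, leaves it about the same in 35 and raises it in 17: this step is one of the 35 with about the same barrier; in SMD acetonitrile leaves this step's barrier about the same.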